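`COC(=O)C[C:3]1(CC(=O)OC)[N:1]=[N:6][CH2:5][S:7]1`

A: Two bonds have to break, C5-N6 and N1-C3, in `COC(=O)C[C:3]1(CC(=O)OC)[N:1]=[N:6][CH2:5][S:7]1>>COC(=O)C[C-:3](CC(=O)OC)[S+:7]=[CH2:5].[N:1]#[N:6]`.

B: What does that leave on each side?

A: The five-membered ring opens. N1 and N6 leave as dinitrogen, their bond drawn double on the left and triple on the right. C5-S7 gains double-bond character. S7 stays joined to C3, which keeps its two methylene arms, each ending in an ester group. The drawing puts a formal minus charge on C3 and a formal plus charge on S7.

B: What class of step is this, then?

A: The step drawn here, read from left to right, is a loss of dinitrogen from a 2,5-dihydro-1,3,4-thiadiazole to a reactive thiocarbonyl ylide, which goes on to a thiirane in the Barton-Kellogg olefination.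

B: And how are the energies counted?

A: The level here is B3LYP-D3(BJ)/def2-SVP in the gas phase and the kind of energy electronic energy, save where another is named; a barrier is measured from the reactant at its lowest located minimum. The saddle point and the minima on both sides were optimised at B3LYP-D3(BJ)/def2-SVP, and every other level is a single point on those geometries.

B: Then the questions are open. What does going to each of the other levels do to the barrier? What height does each level give? And what reaction energy?

A: Take the two levels that share a basis set to begin with. With B3LYP-D3(BJ)/def2-SVP as the reference, M06-2X/6-311+G(d,p)//B3LYP-D3(BJ)/def2-SVP gives a barrier, counted from the reactant at its lowest located minimum, that is 4.0 kcal/mol higher, in electronic energy in the gas phase. With B3LYP-D3(BJ)/def2-SVP as the reference, ωB97X-D/6-311+G(d,p)//B3LYP-D3(BJ)/def2-SVP gives a barrier, counted from the reactant at its lowest located minimum, that is 6.3 kcal/mol higher, in electronic energy in the gas phase.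

B: And the remaining level, with its other basis set?

A: With B3LYP-D3(BJ)/def2-SVP as the reference, ωB97M-V/def2-TZVP//B3LYP-D3(BJ)/def2-SVP gives a barrier, counted from the reactant at its lowest located minimum, that is 3.5 kcal/mol higher, in electronic energy in the gas phase.

B: Those are differences. What are the heights themselves?

A: The reference is a 27.2 kcal/mol barrier at B3LYP-D3(BJ)/def2-SVP in the gas phase, in electronic energy, above the reactant at its lowest located minimum. Next comes a 31.2 kcal/mol barrier at M06-2X/6-311+G(d,p)//B3LYP-D3(BJ)/def2-SVP in the gas phase, in electronic energy, above the reactant at its lowest located minimum. After that stands a 33.5 kcal/mol barrier at ωB97X-D/6-311+G(d,p)//B3LYP-D3(BJ)/def2-SVP in the gas phase, in electronic energy, above the reactant at its lowest located minimum.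

B: And the remaining one?

A: That one is a 30.7 kcal/mol barrier at ωB97M-V/def2-TZVP//B3LYP-D3(BJ)/def2-SVP in the gas phase, in electronic energy, above the reactant at its lowest located minimum.

B: Now the ring against the ylide and dinitrogen. What reaction energy does each level give?

A: The level of the geometries gives a 10.1 kcal/mol reaction energy at B3LYP-D3(BJ)/def2-SVP in the gas phase, in electronic energy, between the separate, relaxed molecules of the two sides. Then comes a 10.0 kcal/mol reaction energy at M06-2X/6-311+G(d,p)//B3LYP-D3(BJ)/def2-SVP in the gas phase, in electronic energy, between the separate, relaxed molecules of the two sides. After it stands a 12.1 kcal/mol reaction energy at ωB97X-D/6-311+G(d,p)//B3LYP-D3(BJ)/def2-SVP in the gas phase, in electronic energy, between the separate, relaxed molecules of the two sides. The remaining level closes with a 5.5 kcal/mol reaction energy at ωB97M-V/def2-TZVP//B3LYP-D3(BJ)/def2-SVP in the gas phase, in electronic energy, between the separate, relaxed molecules of the two sides.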